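How high is the barrier of the step `[CH:6]#[N+:1][NH-:2].CC(C)(C)C[C:3]#[CH:5]>>CC(C)(C)C[c:3]1[nH:2][n:1][cH:6][cH:5]1`, how long are the two new contacts at its transition state, and what does that transition state look like?

On seeing the structures the forecaster thought that closing a five-membered ring through two new bonds would release a great deal of energy. As drawn, from left to right, this step is a 1,3-dipolar cycloaddition of a nitrile imine to an alkyne. Partner A is `[CH:6]#[N+:1][NH-:2]`, which bears N1, N2 and C6, and partner B is `[CH:5]#[C:3]CC(C)(C)C`, which bears C3 and C5. C6 and N2 are the two ends of partner A. C3 carries the neopentyl group, and C5 carries a hydrogen. Two bonds form, C6-C5 and N2-C3.

The forecaster reasoned that so large a release should push the transition state toward the reactant side. It expected C6 to be the more nucleophilic end and to attack the unsubstituted C5. It assumed that this bond would lead, and it expected N2 to lag on its way to C3 because the neopentyl group should shield that carbon. It pictured both distances as long compared with the finished bonds, and it concluded that the transition state should be early. The forecaster judged partner A very reactive and partner B a decent partner for it, and it expected that reactivity to show in the barrier.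

Now to the calculation. In the optimised transition state the reacting atoms form a ring of five atoms, and the structure has a single imaginary frequency of 402i cm-1. Along the path the bonds change in one stage.

The distances are the first thing to settle. For the carbon-carbon contact, the product carries C6-C5 at 1.42 Å at the product end of the path, and the transition state has C6-C5 at 2.28 Å at the transition state. The forecast of 2.20 Å for C6-C5 turned out 0.08 Å too short, which counts as a hit. The nitrogen-carbon contact is treated the same way: the product carries N2-C3 at 1.36 Å at the product end of the path, and the transition state has N2-C3 at 2.49 Å at the transition state. The forecast of 2.50 Å for N2-C3 turned out 0.01 Å too long, which counts as a hit.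

Two terms need fixing for the next question: by bond order is meant the Wiberg bond order in the IAO basis, by charge the IAO charge, at B3LYP-D3(BJ)/def2-SVP. The forming bonds show a bond order of 0.25 for C6-C5 at the transition state and a bond order of 0.18 for N2-C3. The bonds that the partners bring along stand at a bond order of 1.50 for N1-N2, a bond order of 2.12 for C6-N1 and a bond order of 2.63 for C5-C3. Measured along the path, C6-C5 stands at 18% of its change in bond order, and N2-C3 stands at 14% of its change in bond order. On average the two forming bonds stand at 16% of their change in bond order, with a synchronicity of 0.85 at the transition state. The blind forecast that the transition state would be early holds: this is an early transition state.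

The energies remain. What follows is electronic energy at M06-2X/def2-TZVP on geometries from B3LYP-D3(BJ)/def2-SVP in the gas phase, with each barrier counted from the complex of the two partners, wherever nothing else is named. Between the two ends of the step lies a reaction energy of -102.6 kcal/mol at M06-2X/def2-TZVP//B3LYP-D3(BJ)/def2-SVP in the gas phase, in electronic energy, between the minima at the two ends of the path. The cost of reshaping the partners comes next: the electronic distortion energy of partner B at B3LYP-D3(BJ)/def2-SVP in the gas phase, 5.4 kcal/mol, is smaller than that of partner A, 10.5 kcal/mol. Opposite that cost stands an electronic interaction energy of -9.1 kcal/mol between the two distorted partners at the transition state at B3LYP-D3(BJ)/def2-SVP in the gas phase. On the frontier orbitals, the gap from the HOMO of partner A to the LUMO of partner B at B3LYP-D3(BJ)/def2-SVP, 7.5 eV, is larger than the gap from the HOMO of partner B to the LUMO of partner A at B3LYP-D3(BJ)/def2-SVP, 6.6 eV. One way of counting the climb yields a 6.7 kcal/mol barrier at B3LYP-D3(BJ)/def2-SVP in the gas phase, in electronic energy, above the separated molecules. The value that answers the question posed at the start is a 16.2 kcal/mol barrier at M06-2X/def2-TZVP//B3LYP-D3(BJ)/def2-SVP in the gas phase, in electronic energy, above the complex of the two partners. The blind forecast of 11.0 kcal/mol for the barrier in electronic energy above the complex of the two partners at M06-2X/def2-TZVP//B3LYP-D3(BJ)/def2-SVP in the gas phase turned out 5.2 kcal/mol too low.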